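`Clc1ccc([CH:1]=[N+:2]=[N-:6])cc1.FC(F)[C:4]#[CH:5]>>FC(F)[C:4]1=[CH:5][C@@H:1](c2ccc(Cl)cc2)[N:2]=[N:6]1`

`[CH2:1]=[N+:2]=[N-:6].FC(F)[C:4]#[CH:5]>>FC(F)[C:4]1=[CH:5][CH2:1][N:2]=[N:6]1`

The two reactions drawn here belong to one class: read from left to right, each is a 1,3-dipolar cycloaddition of a diazo compound to an alkyne.

What stays the same in the 4-chlorophenyl member and the hydrogen member is the alkyne: a terminal alkyne whose carbon C5 carries a hydrogen atom and whose carbon C4 carries a difluoromethyl group. The diazo unit is common to both as well. C1 is doubly bonded to N2, which bears the formal positive charge, and N2 is doubly bonded to N6, which bears the formal negative charge. In both reactions two bonds form, C1-C5 and N6-C4, so the diazo carbon is joined to the alkyne carbon bearing hydrogen, and the terminal nitrogen to the alkyne carbon bearing the difluoromethyl group. No bond breaks as drawn. C1-N2 drops to a single bond, and C5-C4 drops from a triple to a double bond. The one group that is changed stands on C1, an atom that gains a bond. In the 4-chlorophenyl member, C1 carries a hydrogen atom and a benzene ring with chlorine para to the bond to C1. In the hydrogen member, that position holds a second hydrogen atom, and the diazo compound is diazomethane. Each product is a five-membered ring of C1, N2, N6, C4 and C5, with double bonds between N2 and N6 and between C4 and C5. Its C1 is a saturated ring carbon, a stereocentre as drawn in the 4-chlorophenyl member and a methylene in the hydrogen member.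

Electronic energy and the gas phase apply to every barrier here; two barriers that lie 1.0 kcal/mol or less apart count as too close to call; both levels use one set of geometries, optimised at B3LYP-D3(BJ)/def2-SVP; the zero of both barriers is the separated molecules.

At B3LYP/def2-SVP one finds a barrier of 15.9 kcal/mol for the 4-chlorophenyl member and of 14.1 kcal/mol for the hydrogen member, a gap of 1.8 kcal/mol with the hydrogen member as the lower.

The 4-chlorophenyl member comes to a barrier of 9.7 kcal/mol at B3LYP-D3(BJ)/def2-SVP, the hydrogen member to one of 9.6 kcal/mol, a gap of 0.1 kcal/mol: too close to call.

With the change of level the 4-chlorophenyl member's barrier moves by -6.2 kcal/mol and the hydrogen member's by -4.5 kcal/mol; with its sign, as the hydrogen member's barrier less the 4-chlorophenyl member's, the gap reads -1.8 kcal/mol and then -0.1 kcal/mol: a move of 1.7 kcal/mol.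

Across 327 counted pairs of 313 reactions in this class, a single barrier moves by a median of 6.9 kcal/mol, the gap of a pair by a median of 0.7 kcal/mol, signs left aside; eight of ten gaps stay within 1.8 kcal/mol; counted over the 238 pairs whose gap is called at B3LYP/def2-SVP: the same order at B3LYP-D3(BJ)/def2-SVP in 184, the other order in 11, too close to call in 43; this pair is one of those counted.

If a further pair of this class is in question, the gap at B3LYP/def2-SVP stands for the gap at B3LYP-D3(BJ)/def2-SVP, give or take 1.8 kcal/mol in eight cases of ten; a single barrier is another matter: its median move, 6.9 kcal/mol, is at least twice the gap's, 0.7 kcal/mol; these numbers are on the change of level alone, not on how true either level is.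

This pair's gap moves by 1.7 kcal/mol, within the allowance of 1.8 kcal/mol; the order of the two is called at B3LYP/def2-SVP and too close to call at B3LYP-D3(BJ)/def2-SVP.

How often such an estimate holds was counted on some computed cases of the class; for further cases it may hold less often.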